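What happens to this fluorinated ester in this step, and how far does its barrier depend on the way it is calculated?

Start with the groups drawn on and next to the reacting atoms in `C[CH2:9][C@H:3](C(F)(F)F)[O:6][CH:4]=[O:5]>>C/[CH:9]=[CH:3]\C(F)(F)F.[O:6]=[CH:4][OH:5]`. The step drawn here, read from left to right, is an ester pyrolysis (syn elimination of an acid from a carboxylic or carbonic ester).

The reactant, `C[CH2:9][C@@H:3]([O:6][CH:4]=[O:5])C(F)(F)F`, is an ester of formic acid. C3 is the carbon on the alcohol side of the ester: it carries a trifluoromethyl group, one hydrogen, O6 and C9, and it is a stereocentre as drawn. C9 is the neighbouring carbon, a methylene carbon with a methyl group on it, and one of its two hydrogens is H9. On the other side of O6 stands C4, the formyl carbon, which carries one hydrogen and a double bond to O5. O6 is the ester oxygen that links C3 and C4, and O5 is the carbonyl oxygen, bonded to C4 alone.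

Now take the changes around the reacting atoms. H9 leaves C9 and ends on O5: H9-C9 breaks and H9-O5 forms. C3-O6 breaks, and this parts the molecule in two. C9-C3 rises to a double bond. O6-C4 rises to a double bond, and C4-O5 drops to a single bond. At the saddle point the reacting atoms form a ring of six atoms: H9, C9, C3, O6, C4 and O5.

Two molecules come out. One is the alkene `C/[CH:9]=[CH:3]\C(F)(F)F`, with its new double bond between C9 and C3; C9 now bears the methyl group, C3 bears the trifluoromethyl group, and these two groups stand cis as drawn. The other is formic acid, `[O:6]=[CH:4][OH:5]`, in which O6 is the carbonyl oxygen and O5 bears the former H9.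

Barriers from the reactant at its lowest located minimum, in electronic energy, in the gas phase, on geometries optimised at B3LYP-D3(BJ)/def2-SVP. This step's barrier reads 53.4 kcal/mol at B3LYP/def2-SVP and 52.4 kcal/mol at B3LYP-D3(BJ)/def2-SVP, a move by -1.0 kcal/mol. For that change the class's median is -0.2 kcal/mol over 202 steps computed alike; eight of ten lie between -1.0 kcal/mol and +0.7 kcal/mol; this step lies at the lower edge of that span. A small median move, -0.2 kcal/mol: what counts on a next step of this class computed alike is the allowance, 0.9 kcal/mol around the barrier at B3LYP/def2-SVP with the median added: it held in eight of ten or more of these steps. For this step too the sum came within the allowance: 53.2 kcal/mol, 0.8 kcal/mol from its barrier at B3LYP-D3(BJ)/def2-SVP; taken as it is, the barrier at B3LYP/def2-SVP misses that at B3LYP-D3(BJ)/def2-SVP by 1.0 kcal/mol; this step is itself among the 202 steps counted.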